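`CC(C)O[C:1]1=[CH:6][C@:7](C)([C:9](C)=O)[CH:2]=[CH:8]1`

Let us start with what sits on the board. C7 is a ring carbon with four carbon neighbours: a methyl group, the acetyl carbon C9, and the ring atoms C6 and C2. C2 carries one hydrogen. C6 is joined to C1, which bears the isopropoxy group. The ring has five carbons. We write the step as drawn: `CC(C)O[C:1]1=[CH:6][C@:7](C)([C:9](C)=O)[CH:2]=[CH:8]1>>CC(C)O[C:1]1=[CH:8][C@@H:2]([C:9](C)=O)[C:7](C)=[CH:6]1`.

Reading across the arrow, C9-C2 forms and C9-C7 breaks. C7-C6 rises to a double bond, C8-C1 rises to a double bond, C2-C8 drops to a single bond, and C1-C6 drops to a single bond. As drawn, from left to right, this step is a [1,5]-sigmatropic shift of an acyl group around a cyclopentadiene ring.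

How high should this climb be? The forecaster reasoned that the carbonyl carbon should accept electron density from the ring pi system during the bridging of C7 and C2. It reasoned that the isopropoxy group on C1 should push electron density into the ring and ease that donation further. The forecaster expected both effects to make the shift easier.

Now we need an energy, and what follows is electronic energy at ωB97M-V/def2-TZVP on geometries from B3LYP-D3(BJ)/def2-SVP in the gas phase wherever nothing else is named, with each barrier counted from the reactant at its lowest located minimum. The calculation arrives at a barrier of 24.2 kcal/mol in electronic energy above the reactant at its lowest located minimum at ωB97M-V/def2-TZVP//B3LYP-D3(BJ)/def2-SVP in the gas phase. As for the height of the climb, the blind forecast of 22.0 kcal/mol for the barrier in electronic energy above the reactant at its lowest located minimum at ωB97M-V/def2-TZVP//B3LYP-D3(BJ)/def2-SVP in the gas phase lies 2.2 kcal/mol under the calculated value.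

Let us walk through the other kinds of energy for this same saddle point. With zero-point energy included, we stand at a barrier of 23.2 kcal/mol in electronic energy with zero-point energy above the reactant at its lowest located minimum at ωB97M-V/def2-TZVP//B3LYP-D3(BJ)/def2-SVP in the gas phase. Turning to enthalpy, we write a barrier of 23.0 kcal/mol in enthalpy above the reactant at its lowest located minimum at ωB97M-V/def2-TZVP//B3LYP-D3(BJ)/def2-SVP in the gas phase. Going from electronic energy to enthalpy at B3LYP-D3(BJ)/def2-SVP in the gas phase lowers the barrier, counted from the reactant at its lowest located minimum, by 1.2 kcal/mol. Free energy brings us a barrier of 23.9 kcal/mol in free energy (harmonic, 1 atm) above the reactant at its lowest located minimum at ωB97M-V/def2-TZVP//B3LYP-D3(BJ)/def2-SVP in the gas phase. Treating the low modes after Grimme, we have a barrier of 23.6 kcal/mol in free energy (low modes after Grimme, 1 atm) above the reactant at its lowest located minimum at ωB97M-V/def2-TZVP//B3LYP-D3(BJ)/def2-SVP in the gas phase.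

A standard state is the reference at which each species enters a free energy: a fixed pressure for a gas, a fixed concentration for a dissolved species. Changing that reference, we write a barrier of 23.9 kcal/mol in free energy (harmonic, 1 M) above the reactant at its lowest located minimum at ωB97M-V/def2-TZVP//B3LYP-D3(BJ)/def2-SVP in the gas phase. With the low modes after Grimme on that reference, we find a barrier of 23.6 kcal/mol in free energy (low modes after Grimme, 1 M) above the reactant at its lowest located minimum at ωB97M-V/def2-TZVP//B3LYP-D3(BJ)/def2-SVP in the gas phase.

Where does the step lead? The forecaster reasoned that the product should lose the quaternary carbon bearing both methyl and acetyl. It reasoned that a methyl group on a ring double-bond carbon should give a better stabilized diene. The forecaster concluded that the product should lie below the reactant.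

The path ends with a reaction energy of -5.4 kcal/mol in electronic energy between the minima at the two ends of the path at ωB97M-V/def2-TZVP//B3LYP-D3(BJ)/def2-SVP in the gas phase. The geometry level gives a reaction energy of -5.7 kcal/mol in electronic energy between the minima at the two ends of the path at B3LYP-D3(BJ)/def2-SVP in the gas phase. The separated molecules show a reaction energy of -2.4 kcal/mol in electronic energy between the separate, relaxed molecules of the two sides at ωB97M-V/def2-TZVP//B3LYP-D3(BJ)/def2-SVP in the gas phase. The blind forecast of -4.0 kcal/mol for the reaction energy in electronic energy between the separate, relaxed molecules of the two sides at ωB97M-V/def2-TZVP//B3LYP-D3(BJ)/def2-SVP in the gas phase lies 1.6 kcal/mol under the calculated value and counts as a hit.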